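`CC(=O)c1ccc([C@H:1]2[CH:6]=[CH:8][CH2:2][O:3][S@@:9]2=O)cc1`

The reacting atoms carry a single aryl group, on C1, and a single oxygen outside the ring, on S9, and otherwise hydrogen alone, as the step is drawn: `CC(=O)c1ccc([C@H:1]2[CH:6]=[CH:8][CH2:2][O:3][S@@:9]2=O)cc1>>CC(=O)c1ccc(/[CH:1]=[CH:6]\[CH:8]=[CH2:2])cc1.O=[S:9]=[O:3]`. The step drawn here, read from left to right, is a retro-hetero-Diels-Alder loss of sulfur dioxide from a sultine to a diene.

In the reactant, `CC(=O)c1ccc([C@H:1]2[CH:6]=[CH:8][CH2:2][O:3][S@@:9]2=O)cc1`, the ring has six atoms and runs C1, C6, C8, C2, O3, S9 and back to C1. C1 is bonded to S9, to C6, to one hydrogen and to the aryl group, a benzene ring that carries an acetyl group para to C1. No bond of that benzene ring or of the acetyl group changes in this step. C6 and C8 are the two carbons of the double bond in the ring, and each bears one hydrogen and no other group. C2 is a methylene carbon, bonded to C8 and to O3. O3 is the ring oxygen, and it links C2 to S9. S9 holds the second oxygen, which has no label, by a double bond. Both C1 and S9 are drawn as stereocentres, and neither remains one in the products.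

Two bonds break, C1-S9 and C2-O3, and no bond forms between atoms that were apart in the reactant. The other changes are changes of order: C1-C6 rises to a double bond, C8-C2 rises to a double bond, C6-C8 drops to a single bond, and O3-S9 rises to a double bond. One molecule stands on the left and two on the right. S9 leaves with O3 and the unlabelled oxygen as sulfur dioxide, `O=S=O`. The four carbons C1, C6, C8 and C2 remain as the chain of the diene `[CH2:2]=[CH:8]/[CH:6]=[CH:1]\c1ccc(C(C)=O)cc1`, with the aryl group on C1 and a methylene end at C2; across C1-C6 the aryl group and C8 are drawn on the same side. At the saddle point the reacting atoms form a ring of six atoms, and its shape is endo. In the calculation a path was followed from that saddle point to both ends. The question for this case is where on that path the saddle point stands, and where this step stands among the steps of its class.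

At B3LYP-D3(BJ)/def2-SVP in the gas phase: electronic energies, counted from the minimum at the reactant end of the path; a bond's progress is the share made of its change in Wiberg bond order between the path's two ends. The step has a barrier of 22.3 kcal/mol and a reaction energy of +9.2 kcal/mol. The saddle point has C1-S9 at 2.40 Å (bond order 0.33) and C2-O3 at 1.91 Å (bond order 0.44). 57%: so far, on the mean, the two breaking bonds have come at the saddle point; over 63 steps of the class, computed alike, the median is 56%, and the middle eight tenths run from 52% to 57%: this step lies at the upper edge of that span, within a point of its end. These steps split at their median reaction energy, +7.4 kcal/mol: the less uphill half has its saddle points at a median of 54%, the other half at 56%: in this class the bonds have come less far at the saddle points of the less uphill steps; this step is of the more uphill half. From class to class: of the 116 classes computed alike, the third whose median reaction energies are the most downhill (-107.7 kcal/mol to -31.9 kcal/mol) has its classes' saddle points at a median of 27%, the middle third 40%, the third at the uphill end (-6.0 kcal/mol to +37.8 kcal/mol) 51%; this step's class, at +7.4 kcal/mol, is of the last third; for related steps textbooks know this direction, the more downhill the earlier the saddle point, as the Hammond postulate. On a next step of this step's class allow for 4 points to either side of the class's median: eight of ten or more of its steps lie within that; less far the less uphill that next step is.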